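`C/[N:6]=[C:1](\c1ccoc1)[O:2][C:9](C)=O`

Two bonds to track, N6-C9 and O2-C9, in the reaction as drawn: `C/[N:6]=[C:1](\c1ccoc1)[O:2][C:9](C)=O>>C[N:6]([C:1](c1ccoc1)=[O:2])[C:9](C)=O`. As drawn, from left to right, this step is a Mumm rearrangement.

Left side: one molecule with no formal charges. C1 has three partners: a furan ring attached at its beta carbon, N6 by a double bond and O2 by a single bond. N6 bears a methyl group beside C1. O2 links C1 to C9, the carbonyl carbon of an acetyl group. Right side: an imide, uncharged as well, and an isomer of the left side. N6 has three partners here: the methyl group, C1 and C9. N6-C9 forms and O2-C9 is lost: C9 passes from O2 to N6. C1-O2 rises to a double bond, and O2 ends as a carbonyl oxygen with C1 as its one partner. C1-N6 drops to a single bond. C1 is now the carbonyl carbon of a furoyl group, and that group shares N6 with the acetyl group.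

The geometries come from B3LYP-D3(BJ)/def2-SVP and stay the same at both levels; electronic energies in the gas phase are used throughout; a reaction energy is the difference between the reactant and the product, each at its lowest located minimum. This step's reaction energy is -17.4 kcal/mol at B3LYP/def2-SVP and -18.5 kcal/mol at B3LYP-D3(BJ)/def2-SVP: the reaction energy shifts by -1.1 kcal/mol. For this class (147 counted steps), the median shift is -2.5 kcal/mol, with eight of ten between -3.3 kcal/mol and -1.1 kcal/mol; among those counted, this step lies at the upper end of that span. Given a further step of the class, its reaction energy at B3LYP/def2-SVP less 2.5 kcal/mol stands for the one at B3LYP-D3(BJ)/def2-SVP, allowing 1.4 kcal/mol, that span's farthest reach from its median; it is the shift's spread that the margin measures: how near either level comes to the true value is another matter. Worked on this step, -17.4 kcal/mol less 2.5 kcal/mol makes -19.9 kcal/mol; at B3LYP-D3(BJ)/def2-SVP the calculation gives -18.5 kcal/mol; the difference, 1.4 kcal/mol, is inside the margin.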